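`C=C[N:7]=[N+:5]=[N-:3].CC(=O)N(C)C[C:9]#[CH:1]>>C=C[n:7]1[n:5][n:3][cH:1][c:9]1CN(C)C(C)=O`

`C=C[N:7]=[N+:5]=[N-:3].COC(=O)CC[C:9]#[CH:1]>>C=C[n:7]1[n:5][n:3][cH:1][c:9]1CCC(=O)OC`

Read from left to right, both reactions drawn here are of one class: each is a 1,3-dipolar cycloaddition of an azide to an alkyne.

In both the acetyl(methyl)amino member and the (methoxycarbonyl)methyl member the azide is the same molecule, vinyl azide, `C=C[N:7]=[N+:5]=[N-:3]`: a vinyl group stands on N7, and the chain of three nitrogens runs from N7 through N5 to the terminal N3. Each alkyne is terminal, with a hydrogen on C1 and a methylene carbon on C9; the two alkynes are `[CH:1]#[C:9]CN(C)C(C)=O` and `[CH:1]#[C:9]CCC(=O)OC`. Two bonds form in each reaction: N7-C9 and N3-C1. As drawn, neither reaction separates any pair of bonded atoms: N5 stays bonded to N3, and C9 stays bonded to C1. Each product is a triazole, a five-membered ring of three nitrogens and two carbons. In that ring the vinyl group remains on N7, C1 keeps its hydrogen, and C9 carries the methylene carbon. The one group that differs stands on this methylene carbon. In the acetyl(methyl)amino member it is an amide nitrogen bearing a methyl group and an acetyl group; in the (methoxycarbonyl)methyl member it is a second methylene carrying a methyl ester. In both members the changed group sits one carbon away from C9, an atom that gains a bond, and it is attached to no reacting atom directly.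

At 1.0 kcal/mol or less a gap counts as too close to call; the kind of energy and the medium stay the same throughout: electronic energy, in the gas phase; the zero of both barriers is the separated molecules; no structure is optimised anew for either level: the geometries are those of B3LYP-D3(BJ)/def2-SVP.

For the acetyl(methyl)amino member the barrier at B3LYP-D3(BJ)/def2-SVP is 10.1 kcal/mol, for the (methoxycarbonyl)methyl member it is 12.6 kcal/mol: the acetyl(methyl)amino member has the lower one, by 2.5 kcal/mol.

At ωB97M-V/def2-TZVP the calculation gives 17.3 kcal/mol for the acetyl(methyl)amino member and 19.7 kcal/mol for the (methoxycarbonyl)methyl member: the acetyl(methyl)amino member has the lower one, by 2.4 kcal/mol.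

Going from B3LYP-D3(BJ)/def2-SVP to ωB97M-V/def2-TZVP, the barrier of the acetyl(methyl)amino member moves by +7.2 kcal/mol, that of the (methoxycarbonyl)methyl member by +7.1 kcal/mol; the gap, the (methoxycarbonyl)methyl member's barrier less the acetyl(methyl)amino member's, goes from +2.5 kcal/mol to +2.4 kcal/mol: a move of 0.1 kcal/mol.

Across 420 counted pairs of 327 reactions in this class, by size, the median move is 6.0 kcal/mol for a barrier and 0.4 kcal/mol for a gap, and eight gaps of ten move by 0.7 kcal/mol or less; among the 226 pairs with a called gap at B3LYP-D3(BJ)/def2-SVP the order is the same at ωB97M-V/def2-TZVP for 192, the other way round for 1 and too close to call for 33; this pair is among those counted.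

If a further pair of this class is in question, the estimate of the gap at ωB97M-V/def2-TZVP is the gap at B3LYP-D3(BJ)/def2-SVP, to within 0.7 kcal/mol in eight cases of ten; the barriers themselves move at least twice as far: 6.0 kcal/mol in the median against 0.4 kcal/mol; what is counted is how the change of level carries through a pair, not the error of either level.

The gap of this pair moves by 0.1 kcal/mol, which lies within the 0.7 kcal/mol of eight in ten; and the order stands: the lower barrier is the acetyl(methyl)amino member's at B3LYP-D3(BJ)/def2-SVP and at ωB97M-V/def2-TZVP.

How often such an estimate holds was counted on some computed cases of the class; for further cases it may hold less often.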